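I start with the drawn reaction: `O=[C:7]=[CH:8]/[CH:4]=[C:1](/Oc1ccccc1)[CH:2]=[CH2:5]>>O=[C:7]1[CH2:5][CH:2]=[C:1](Oc2ccccc2)[CH:4]=[CH:8]1`. C7 is the ketene carbon, bonded to the oxygen and to C8. C5 is the methylene end of the chain, and it carries nothing but its two hydrogens. The phenoxy group sits on C1, and C1 is bonded to C2 and to C4. C2, C4 and C8 each carry one hydrogen. So the one substituent of the chain stands on C1, and the two chain ends are C7 and C5.

As drawn, from left to right, this step is a six-electron ring closure of a dienylketene to a cyclohexa-2,4-dienone.

Now I list the bond changes. One bond forms: C7-C5. The product as drawn holds a six-membered ring. C8-C4 rises to a double bond, and C1-C2 rises to a double bond. C7-C8 drops to a single bond, C4-C1 drops to a single bond, and C2-C5 drops to a single bond. No bond breaks.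

That leaves my questions. How far apart are C7 and C5 at the saddle point? How far has each of the other bonds moved? Does the charge on the two chain ends change on the way there? Where on the path does the saddle point lie? How high is the climb, and where does the step end?

By bond order is meant the Wiberg bond order in the IAO basis, by charge the IAO charge, at B3LYP-D3(BJ)/def2-SVP.

I take the new bond now. The optimised saddle point has C7-C5 at 2.20 Å at the transition state and a C7-C5 bond order of 0.29. In the finished ring I find C7-C5 at 1.53 Å at the product end of the path. C7-C5 has covered 29% of the way to its product bond order at the transition state.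

Next, the ketene end. Here I read a C7-C8 bond order of 1.45 beside a C8-C4 bond order of 1.29. Along the rest of the chain stand a C4-C1 bond order of 1.49, a C1-C2 bond order of 1.24 and a C2-C5 bond order of 1.59.

On to the charges. I begin with C7 with a charge of 0.44 e at the reactant end of the path and C5 with a charge of -0.28 e. Then I set beside them C7 with a charge of 0.39 e at the transition state and C5 with a charge of -0.33 e.

Where does all this place the saddle point? The transition state is early, and the path runs in one stage.

Now the height. Unless something else is named, an energy here is a free energy (harmonic, 1 M) at B3LYP-D3(BJ)/def2-TZVP on geometries from B3LYP-D3(BJ)/def2-SVP in the gas phase, and a barrier is counted from the minimum at the reactant end of the path. The climb comes out as a 10.0 kcal/mol barrier in free energy (harmonic, 1 M) above the minimum at the reactant end of the path at B3LYP-D3(BJ)/def2-TZVP//B3LYP-D3(BJ)/def2-SVP in the gas phase.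

And the end of the step? The ring closure finishes with a -24.4 kcal/mol reaction energy in free energy (harmonic, 1 M) between the minima at the two ends of the path at B3LYP-D3(BJ)/def2-TZVP//B3LYP-D3(BJ)/def2-SVP in the gas phase.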